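Question: for the rearrangement `C[O:6][C:4]1(N)C[N:8](C)[CH:3]1C>>C[O:6][CH:3](C)[C:4]1(N)C[N:8]1C`, what would one forecast from the structures alone for the barrier, for the two partial bonds to oxygen and for the position of the transition state, and what does the calculation give for each?

The forecaster thought of a swap of two substituents across neighbouring carbon atoms. That much can be read from the drawing. In the reactant `C[O:6][C:4]1(N)C[N:8](C)[CH:3]1C` the nitrogen N8 sits in a four-membered ring and is bonded to C3, which carries a methyl group. The neighbouring ring carbon C4 carries the methoxy oxygen O6 and an amino group. In the product `C[O:6][CH:3](C)[C:4]1(N)C[N:8]1C` the nitrogen sits in a three-membered ring. On the way C4-N8 forms and C3-O6 forms, while C4-O6 breaks and C3-N8 breaks. The reacting atoms make up a ring of four atoms at the saddle point.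

The forecaster reasoned that every reacting carbon stays tetravalent, so that a single step should be a four-centre exchange with the old bonds lengthening as the new ones shorten. It reasoned that such an exchange should be costly, because two polar bonds would have to be partly given up at once with poor overlap. The forecaster argued that the lone pair of the amino group could support positive character on C4 as the methoxy group departs. It thought that the lone pairs on oxygen and on the ring nitrogen might let the passage take on some separation of charge, and that this should take something off the cost. The forecaster judged that shrinking the nitrogen ring would bring no relief, so that the step should come out close to thermoneutral. From this it inferred that the saddle point should lie midway along the path. The two distances from oxygen to carbon were expected to be nearly equal, and the breaking one was guessed a little longer, because the amino group should encourage C4 to let go of oxygen.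

Now the computed geometry, beginning with the methoxy group as it starts out. The optimised reactant has C4-O6 at 1.42 Å at the reactant end of the path, and on the other side of the path the new contact settles with C3-O6 at 1.43 Å at the product end of the path. Between these two ends, the forming bond appears with C3-O6 at 2.10 Å at the transition state. The forecast of 2.00 Å for C3-O6 was 0.10 Å too short, which counts as a hit. The bond that oxygen gives up is found with C4-O6 at 2.22 Å. For this second distance, the forecast of 2.05 Å for C4-O6 was 0.17 Å too short.

The nitrogen side of the exchange comes next. The saddle point shows C4-N8 at 2.02 Å and C3-N8 at 2.01 Å.

How far has each bond come at that point? For what follows, charges are IAO charges and bond orders are Wiberg bond orders in the IAO basis. On the oxygen side, C4-O6 has covered 82% of the way to its product bond order at the transition state, while C3-O6 has covered 25% of the way to its product bond order. On the nitrogen side, C3-N8 has covered 55% of the way to its product bond order, and C4-N8 has covered 27% of the way to its product bond order. Over the whole set, the four forming and breaking bonds have made 47% of their change in bond order on average. Regarding where the saddle point lies, the blind forecast that the transition state would be central holds: the saddle point is central.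

The oxygen atom can also be followed through its charge: the calculation assigns -0.40 e on O6 at the reactant end of the path and -0.62 e on O6 at the transition state.

What remains is the height of the passage. As a convention, the level is B3LYP-D3(BJ)/def2-SVP in the gas phase and the energies are given in electronic energy, unless something else is named; a barrier is counted from the minimum at the reactant end of the path. Between the two minima the calculation finds a reaction energy in electronic energy between the minima at the two ends of the path at B3LYP-D3(BJ)/def2-SVP in the gas phase that comes to 8.9 kcal/mol. At this level the step is more uphill than the forecaster's guess of close to thermoneutral. Single-point energies on the same geometries yield a barrier of 82.6 kcal/mol in electronic energy above the minimum at the reactant end of the path at M06-2X/def2-TZVP//B3LYP-D3(BJ)/def2-SVP in the gas phase. A further functional returns a barrier of 79.9 kcal/mol in electronic energy above the minimum at the reactant end of the path at ωB97M-V/def2-TZVP//B3LYP-D3(BJ)/def2-SVP in the gas phase. At the level of the geometries themselves the climb amounts to a barrier of 73.8 kcal/mol in electronic energy above the minimum at the reactant end of the path at B3LYP-D3(BJ)/def2-SVP in the gas phase. The blind forecast of 44.0 kcal/mol for the barrier in electronic energy above the minimum at the reactant end of the path at B3LYP-D3(BJ)/def2-SVP in the gas phase was 29.8 kcal/mol too low.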